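Student: What does it do to the barrier of this nitrogen shift if the hydrogen on the imine nitrogen is swapped for a methyl group?

Tutor: Start with the structures as drawn. The hydrogen member is `[H]/[N:5]=[C:3](/C)[C:6](=[O:4])[NH:7]O` and the methyl member is `C/[N:5]=[C:3](/C)[C:6](=[O:4])[NH:7]O`. In both, the imine carbon C3 carries a methyl group and is joined to the carbonyl carbon C6, which bears O4 and the hydroxyamino nitrogen N7. In the step, N7-C6 breaks and N7-N5 forms, giving `C[C:3]([NH:5][NH:7]O)=[C:6]=[O:4]` and `C[N:5]([C:3](C)=[C:6]=[O:4])[NH:7]O`. The reacting atoms N7, C6, C3 and N5 form a ring of four atoms at the transition state. The group that varies sits directly on N5, an atom that takes on a new bond.

From the structures alone, the forecaster pictured N5 as the atom that would hand over its lone pair to N7. It reasoned that a methyl group on N5 should make that nitrogen a better nucleophile, and that it should steady any positive character gathering there. The forecaster thought the reactant imine would also be stabilised, but expected that effect to be the weaker one. It reasoned that the compact ring would bring the methyl group close to its neighbours, and expected that cost to cancel part of the electronic gain. The forecaster therefore expected the methyl member to have the lower barrier, with a gap that would stay small.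

A word on conventions: energies are given in electronic energy at ωB97M-V/def2-TZVP//B3LYP-D3(BJ)/def2-SVP in the gas phase, unless something else is named, and a barrier is counted from the minimum at the reactant end of the path. On the order of the two barriers, the blind forecast that the methyl member would have the lower barrier holds: the barrier in electronic energy above the minimum at the reactant end of the path at ωB97M-V/def2-TZVP//B3LYP-D3(BJ)/def2-SVP in the gas phase for the hydrogen member, 80.9 kcal/mol, is higher than that for the methyl member, 75.8 kcal/mol. The barrier in electronic energy above the minimum at the reactant end of the path at ωB97M-V/def2-TZVP//B3LYP-D3(BJ)/def2-SVP in the gas phase of the methyl member lies 5.1 kcal/mol below that of the hydrogen member. Regarding the size of that difference: the blind forecast of 2.5 kcal/mol for the gap by which the methyl member would lie below the other, both barriers taken in electronic energy above the minimum at the reactant end of the path at ωB97M-V/def2-TZVP//B3LYP-D3(BJ)/def2-SVP in the gas phase, came out 2.6 kcal/mol too small.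

Now look at each transition state. For the language used, by bond order is meant the Wiberg bond order in the IAO basis, by charge the IAO charge, at B3LYP-D3(BJ)/def2-SVP. The varied group stands on N5. The bond to ask about next is N7-N5. In the optimised saddle points, the share of its change in bond order that N7-N5 has made at the transition state of the hydrogen member, 61%, is larger than that at the transition state of the methyl member, 55%. Within each member, N7-N5 is further along than N7-C6 at the transition state of the hydrogen member, and at the transition state of the methyl member, N7-N5 is further along than N7-C6. As for the place of the saddle point on the path, the transition state is central in both members. Turning to the atom that carries the varied group, the charge on N5 at the transition state of the methyl member, -0.17 e, is more positive than that at the transition state of the hydrogen member, -0.31 e. For the rest of the reacting atoms, the two members are about the same in the share of its change in bond order that N7-C6 has made, the charge on N7 and the charge on C6, all at the transition state. Where the step ends is the remaining question, and the calculation finds that the reaction energy in electronic energy between the minima at the two ends of the path at ωB97M-V/def2-TZVP//B3LYP-D3(BJ)/def2-SVP in the gas phase for the methyl member, 38.5 kcal/mol, is lower than that for the hydrogen member, 41.3 kcal/mol. At the geometry's own level the hydrogen member shows a barrier of 77.8 kcal/mol in electronic energy above the minimum at the reactant end of the path at B3LYP-D3(BJ)/def2-SVP in the gas phase for the hydrogen member. The methyl member has a barrier of 72.7 kcal/mol in electronic energy above the minimum at the reactant end of the path at B3LYP-D3(BJ)/def2-SVP in the gas phase for the methyl member.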